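`C[C:5]1=[C:6](c2ccc(C#N)cc2)[CH2:4][O:7][S@:3](=O)[CH2:1]1`

Two six-membered rings are compared here, and each holds a sulfur S3 bonded to C1 and to O7. The 4-cyanophenyl member, `C[C:5]1=[C:6](c2ccc(C#N)cc2)[CH2:4][O:7][S@:3](=O)[CH2:1]1`, carries a methyl group on C5 and the aryl group on C6. The ring runs C1, S3, O7, C4, C6, C5. The methoxycarbonyl member, `COC(=O)[C:6]1=[C:5](C)[CH2:1][S@@:3](=O)[O:7][CH2:4]1`, differs in one place: C6 bears the ester group in place of the aryl group. The varied group thus sits next to a reacting atom, as C6 is bonded to C4, and C4 carries the oxygen O7.

The reaction of the 4-cyanophenyl member as drawn is `C[C:5]1=[C:6](c2ccc(C#N)cc2)[CH2:4][O:7][S@:3](=O)[CH2:1]1>>C[C:5]([C:6](c1ccc(C#N)cc1)=[CH2:4])=[CH2:1].O=[S:3]=[O:7]`, and the methoxycarbonyl member has the same scheme. In both, C1-S3 and C4-O7 break, which leaves a diene and sulfur dioxide. C1-C5, C6-C4 and O7-S3 each rise to a double bond, and C5-C6 drops to a single bond.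

The forecaster pictured some negative character on the C1-C5-C6 framework at the transition state. It reasoned that the ester carbonyl on C6 would take up that character directly. The cyano group was expected to act at a remove, with the phenyl ring between it and C6. The forecaster also thought that the ester would reach a coplanar arrangement with the forming diene more readily than the aryl ring. It expected the methoxycarbonyl member to have the lower barrier. It judged that the cyanophenyl group would also be a decent acceptor, and it expected a narrow gap between the two.

What follows is electronic energy at ωB97M-V/def2-TZVP on geometries from B3LYP-D3(BJ)/def2-SVP in the gas phase, with each barrier counted from the reactant at its lowest located minimum, wherever nothing else is named. The blind forecast that the methoxycarbonyl member would have the lower barrier holds: the barrier in electronic energy above the reactant at its lowest located minimum at ωB97M-V/def2-TZVP//B3LYP-D3(BJ)/def2-SVP in the gas phase for the 4-cyanophenyl member, 22.7 kcal/mol, is higher than that for the methoxycarbonyl member, 20.9 kcal/mol. On the size of the difference, the blind forecast of 1.5 kcal/mol for the gap by which the methoxycarbonyl member would lie below the other, both barriers taken in electronic energy above the reactant at its lowest located minimum at ωB97M-V/def2-TZVP//B3LYP-D3(BJ)/def2-SVP in the gas phase, came out 0.3 kcal/mol too small, which counts as a hit. From one member to the other, the barrier in electronic energy above the reactant at its lowest located minimum at ωB97M-V/def2-TZVP//B3LYP-D3(BJ)/def2-SVP in the gas phase of the 4-cyanophenyl member lies 1.8 kcal/mol above that of the methoxycarbonyl member.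

Now the two transition states, each endo, with the reacting atoms in a ring of six. The charges are IAO charges and the bond orders are of Wiberg's kind, in the IAO basis, at B3LYP-D3(BJ)/def2-SVP. The bond beside the varied group comes up for inspection first. At C4-O7, the 4-cyanophenyl member has C4-O7 at 1.99 Å at the transition state of the 4-cyanophenyl member, and the methoxycarbonyl member has C4-O7 at 1.96 Å at the transition state of the methoxycarbonyl member. C1 is bonded to C5, and C5 to C6, and the remaining breaking bond starts at C1. C1-S3 at the transition state of the methoxycarbonyl member, 2.33 Å, is longer than that bond at the transition state of the 4-cyanophenyl member, 2.22 Å. At the transition state of the methoxycarbonyl member, C1-S3 and C4-O7 are about equally far along. Along the path, the transition state is central in both members. At the atoms that carry these bonds, the two members are about the same in the charge on C1, the charge on C4, the charge on O7 and the charge on S3, all at the transition state.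

Each member ends at its diene and sulfur dioxide, and the reaction energy in electronic energy between the separate, relaxed molecules of the two sides at ωB97M-V/def2-TZVP//B3LYP-D3(BJ)/def2-SVP in the gas phase for the methoxycarbonyl member, 9.9 kcal/mol, and that for the 4-cyanophenyl member, 9.7 kcal/mol, are about the same. Read another way, the barrier in electronic energy above the reactant at its lowest located minimum at B3LYP-D3(BJ)/def2-SVP in the gas phase for the methoxycarbonyl member, 17.4 kcal/mol, and that for the 4-cyanophenyl member, 17.7 kcal/mol, are about the same.

Does the C1-S3 distance at the transition state go along with the barrier in this pair?

In this pair the lower barrier in electronic energy above the reactant at its lowest located minimum at ωB97M-V/def2-TZVP//B3LYP-D3(BJ)/def2-SVP in the gas phase goes with the longer C1-S3 distance at the transition state.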